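A: Here is the step: `[Rh+2:3]<-1<-2<-3<-4(<-[n:5]5c(-c6[cH:4]c(c(C)cc6)Cl)nc(C(O)=O)c(c5O)O)([O:6]C(C(C)(C)C)=[O:2])<-[c-]5([c]1(C)[c]2(C)[c]4(C)[c]35C)C>>[Rh+2:3]<-1<-2<-3<-4<-5(<-[O:6]=C([OH:2])C(C)(C)C)([c:4]6c(ccc(c6Cl)C)-c6[n:5]5c(O)c(c(n6)C(O)=O)O)<-[c]5([c]1(C)[c-]2([c]3([c]54C)C)C)C`. Begin at the methyl on the benzene ring and walk towards the metal.

B: The carbon bearing that methyl is bonded to the carbon bearing chlorine, and the next ring carbon is C4, which carries H4. Beyond C4, the benzene ring joins the pyrimidine ring at the carbon between N5 and the other ring nitrogen, and N5 lends its electrons to Rh3. The far side of the pyrimidine carries a carboxylic acid and a pair of hydroxyl groups, one of them beside N5.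

A: What else sits on Rh3?

B: In the starting complex Rh3 carries pentamethylcyclopentadienyl and pivalate. Its carboxylate carbon carries a tertiary butyl group and joins O6 and O2. At the start C4 is within reach of Rh3, a contact that is not drawn.

A: Where do the numbers come from?

B: The source of the structures and energies is OrbMol v2, which is a neural network potential. The whole is a cation with one charge, computed without a counterion.

A: And what happens here?

B: The step is a carbon-hydrogen cleavage at rhodium in which a bound carboxylate takes the hydrogen. As drawn, Rh3-C4 and H4-O2 form, and C4-H4 breaks. The end form holds a metallacycle running from Rh3 through C4, the joining carbons and N5, with pivalic acid attached through O6. The start is the form with one arm of the carboxylate free, and the cost of getting there from the chelate is not counted.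

A: The forecaster saw the drawing, the type of step and a note on the start, and no number. It reasoned that the electron-rich methylated ring and N5 left pivalate attached through O6 alone, with O2 free and basic, able to swing towards H4. With C4 already touching Rh3, it took the start as a pre-organised side-on complex and pictured a compact, concerted transfer, the metal-carbon bond largely formed as the proton moved. It weighed the chlorine beside C4, which helped by acidifying the carbon-hydrogen bond and steadying the new metal-aryl bond, against the crowding it brought and the strain from the hydroxyl beside N5. Pivalate, a strong internal base, and an electrophilic cationic metal argued for a modest barrier, though leaving the stabilised side-on start cost something. It judged the step near thermoneutral and slightly downhill, trading a carboxylate for weakly held neutral pivalic acid while the chelate stayed strong. At the transition state it placed the metal-carbon bond near its final length and the proton roughly midway to O2.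

B: Now the calculation. Rh3-C4 passes from 2.57 Å at the outset to 2.24 Å at the top and to 2.05 Å at the finish. Rh3-O6 goes from 2.04 Å at the outset to 2.09 Å at the top and to 2.16 Å at the finish.

A: On Rh3-C4 at the saddle point the forecaster offered 2.17 Å, which is 0.07 Å too short. What does the moving hydrogen do?

B: At the outset C4-H4 is 1.09 Å, at the top 1.30 Å. H4-O2 runs from 1.35 Å at the top to 0.98 Å at the finish. At the top the angle C4-H4-O2 comes to 167°.

A: For C4-H4 at the saddle the guess stood at 1.36 Å, 0.06 Å too long. What are the angles at the metal?

B: At the top the angle N5-Rh3-C4 is 76°, at the finish 78°. The angle O6-Rh3-C4 measures 98° at the top.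

A: Which energies count?

B: OrbMol v2 imitates ωB97M-V/def2-TZVPD, and a small network trained at this level on similar steps corrected its electronic energies. Zero-point energy is not part of the electronic energies, while a hydrogen moves in this step. The zero is the first minimum, in gas-phase electronic energy. The step needs a climb of 5.7 kcal/mol to the saddle point. The barrier belongs to a single initial conformer. Counted from the start, the final form is 10.8 kcal/mol lower.

A: The guess for the barrier, 11.0 kcal/mol, proved 5.3 kcal/mol too high. The guess for end minus start, -2.0 kcal/mol, turned out 8.8 kcal/mol too high.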